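The bonds to be made and broken stand in `C[C:9](C)([O:7]N)[NH:6][CH:1]=O>>C[C:9](C)=[NH:6].N[O:7][CH:1]=O`: C1-O7 forms, and N6-C1 and C9-O7 break. A class means here the same pattern of bonds that form, break or change their order, between the same elements; its members are steps of two public data sets, computed anew.

The reactant `C[C:9](C)([NH:6][CH:1]=O)[O:7]N` is a single open-chain molecule built around C9, a carbon with four groups and no hydrogen: two methyl groups, the oxygen O7 and the nitrogen N6. O7 is singly bonded to C9 and to a terminal amino nitrogen, which lies outside the reacting atoms and stays bonded to O7 on both sides of the arrow. N6 bears one hydrogen and is bonded to C1, the carbon of a formyl group, and N6 and C1 belong to a formamide unit. Besides N6, C1 carries a hydrogen and a doubly bonded oxygen, and that carbonyl oxygen is drawn the same way in reactant and product.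

In the reactant the four reacting atoms run in a chain from C1 through N6 and C9 to O7, so the new bond joins the two ends of that chain. At the saddle point these reacting atoms form a ring of four atoms. One molecule enters the step and two leave it, `C[C:9](C)=[NH:6]` and `N[O:7][CH:1]=O`. C9-N6 rises to a double bond, which makes the first product an imine of acetone, with N6 still bearing its hydrogen. The formyl group now stands on O7 in the second product, a formate ester whose oxygen carries the amino nitrogen.

On geometries from B3LYP-D3(BJ)/def2-SVP throughout: electronic energies in the gas phase, with barriers from the minimum at the reactant end of the path. 58.6 kcal/mol at M06-2X/def2-TZVP, 56.1 kcal/mol at ωB97M-V/def2-TZVP: this step's barrier moves by -2.5 kcal/mol between the two. For that change the class's median is -3.2 kcal/mol over 143 steps computed alike; eight of ten lie between -3.8 kcal/mol and -2.0 kcal/mol; this step lies inside that span. For a next step of this class computed alike: add the class's median to the barrier at M06-2X/def2-TZVP and allow for 1.2 kcal/mol: in eight of ten or more of these steps the sum lay that near the barrier at ωB97M-V/def2-TZVP. For this step the sum is 55.4 kcal/mol and the barrier at ωB97M-V/def2-TZVP 56.1 kcal/mol: 0.7 kcal/mol apart, within the allowance; with nothing added the two barriers lie 2.5 kcal/mol apart; this step is itself among the 143 steps counted.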